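The bonds to make in `Fc1c(F)c(F)c([N:2]=[N+:8]=[N-:6])c(F)c1F.CCN(C)[C:5]#[N:1]>>CCN(C)[c:5]1[n:2](-c2c(F)c(F)c(F)c(F)c2F)[n:8][n:6][n:1]1` are N2-C5 and N6-N1. N2 is the azide nitrogen that carries the pentafluorophenyl ring, and N6 is the terminal azide nitrogen. C5 is the cyano carbon, still attached to the amino nitrogen with its ethyl and methyl groups, and N1 is the cyano nitrogen. No bond on the drawing comes apart: N2-N8, N8-N6 and C5-N1 stay in the product as ring bonds, and their computed order goes down from one end of the path to the other. Reading round the new ring, the atoms run C5, N2, N8, N6, N1, so the product ring holds five atoms.

The step drawn here, read from left to right, is a 1,3-dipolar cycloaddition of an organic azide to a cyano group.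

Note to self: this is one saddle point, and it can be quoted as several numbers. How high is the barrier in each kind of energy? How far does each change of level move it?

What follows is electronic energy at ωB97M-V/def2-TZVP on geometries from B3LYP-D3(BJ)/def2-SVP in the gas phase, with each barrier counted from the separated molecules, wherever nothing else is named. My starting point for this step is a barrier that comes to 24.9 kcal/mol in electronic energy above the separated molecules at ωB97M-V/def2-TZVP//B3LYP-D3(BJ)/def2-SVP in the gas phase.

Now the kinds of energy, one term at a time. Zero-point energy is the vibrational energy that a molecule keeps even in its lowest state. With that term included, the step has a barrier that comes to 25.6 kcal/mol in electronic energy with zero-point energy above the separated molecules at ωB97M-V/def2-TZVP//B3LYP-D3(BJ)/def2-SVP in the gas phase. As a shift, at B3LYP-D3(BJ)/def2-SVP in the gas phase, electronic energy with zero-point energy in place of electronic energy moves the barrier, counted from the separated molecules, by 0.7 kcal/mol: the two values count as about the same.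

Enthalpy comes next, and here the step shows a barrier that comes to 25.2 kcal/mol in enthalpy above the separated molecules at ωB97M-V/def2-TZVP//B3LYP-D3(BJ)/def2-SVP in the gas phase. Written as a shift, at B3LYP-D3(BJ)/def2-SVP in the gas phase, enthalpy in place of electronic energy moves the barrier, counted from the separated molecules, by 0.3 kcal/mol: the two values count as about the same.

Then comes free energy, where the calculation places the step at a barrier that comes to 38.7 kcal/mol in free energy (harmonic, 1 atm) above the separated molecules at ωB97M-V/def2-TZVP//B3LYP-D3(BJ)/def2-SVP in the gas phase. For the shift on this line, at B3LYP-D3(BJ)/def2-SVP in the gas phase, free energy (harmonic, 1 atm) in place of electronic energy raises the barrier, counted from the separated molecules, by 13.8 kcal/mol.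

Changing the treatment of the low modes brings a barrier that comes to 39.9 kcal/mol in free energy (low modes after Grimme, 1 atm) above the separated molecules at ωB97M-V/def2-TZVP//B3LYP-D3(BJ)/def2-SVP in the gas phase. The matching shift is this one: at B3LYP-D3(BJ)/def2-SVP in the gas phase, free energy (low modes after Grimme, 1 atm) in place of electronic energy raises the barrier, counted from the separated molecules, by 15.0 kcal/mol.

The standard state is the remaining switch. The harmonic treatment then gives a barrier that comes to 36.8 kcal/mol in free energy (harmonic, 1 M) above the separated molecules at ωB97M-V/def2-TZVP//B3LYP-D3(BJ)/def2-SVP in the gas phase. In shift form, at B3LYP-D3(BJ)/def2-SVP in the gas phase, free energy (harmonic, 1 M) in place of electronic energy raises the barrier, counted from the separated molecules, by 11.9 kcal/mol.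

The low-mode treatment at that standard state gives a barrier that comes to 38.0 kcal/mol in free energy (low modes after Grimme, 1 M) above the separated molecules at ωB97M-V/def2-TZVP//B3LYP-D3(BJ)/def2-SVP in the gas phase. Its shift completes the set: at B3LYP-D3(BJ)/def2-SVP in the gas phase, free energy (low modes after Grimme, 1 M) in place of electronic energy raises the barrier, counted from the separated molecules, by 13.1 kcal/mol.

What happens when only the level changes? Level after level on the same structures (the saddle point and the minima on both sides, from B3LYP-D3(BJ)/def2-SVP), the barrier in electronic energy above the separated molecules in the gas phase reads 19.4 kcal/mol at B3LYP-D3(BJ)/def2-SVP, 24.9 kcal/mol at B3LYP/6-31G(d), 23.5 kcal/mol at M06-2X/6-31G(d), 19.1 kcal/mol at PBE0-D3(BJ)/def2-SVP and 24.9 kcal/mol at ωB97M-V/def2-TZVP.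

Taking the levels one at a time, going from B3LYP-D3(BJ)/def2-SVP to B3LYP/6-31G(d)//B3LYP-D3(BJ)/def2-SVP, in electronic energy in the gas phase, raises the barrier, counted from the separated molecules, by 5.5 kcal/mol. Next, going from B3LYP-D3(BJ)/def2-SVP to M06-2X/6-31G(d)//B3LYP-D3(BJ)/def2-SVP, in electronic energy in the gas phase, raises the barrier, counted from the separated molecules, by 4.1 kcal/mol. Then, going from B3LYP-D3(BJ)/def2-SVP to PBE0-D3(BJ)/def2-SVP//B3LYP-D3(BJ)/def2-SVP, in electronic energy in the gas phase, moves the barrier, counted from the separated molecules, by 0.3 kcal/mol: the two values count as about the same.

And where does the step lead? The path ends with a reaction energy that comes to -19.8 kcal/mol in electronic energy between the minima at the two ends of the path at B3LYP-D3(BJ)/def2-SVP in the gas phase. The step has a reaction energy that comes to -24.5 kcal/mol in electronic energy between the minima at the two ends of the path at ωB97M-V/def2-TZVP//B3LYP-D3(BJ)/def2-SVP in the gas phase.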